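How high is the barrier when this nitrone adds to propyne, and how far does that figure differ from one calculation to the next?

Begin with the groups around the reacting atoms. In the nitrone `CC[N+:6](=[CH2:7])[O-:5]`, an ethyl group sits on N6, and N6 also holds O5 through a single bond and the methylene carbon C7 through a double bond. N6 bears a formal positive charge and O5 a formal negative charge. C7 carries nothing besides N6 and its two hydrogens, and the ethyl group stands one bond away from both O5 and C7. In propyne `C[C:8]#[CH:9]`, a methyl group sits on C8, and C9, the other end of the triple bond, carries a single hydrogen. The two ends of the triple bond therefore differ as drawn: one bears a carbon substituent and the other bears hydrogen.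

The reaction as drawn is `CC[N+:6](=[CH2:7])[O-:5].C[C:8]#[CH:9]>>CC[N:6]1[CH2:7][CH:9]=[C:8](C)[O:5]1`.

Now read the two sides against each other. O5 ends up bonded to C8, the carbon with the methyl group, and C7 ends up bonded to C9, the carbon with the hydrogen. Two bonds form in this step, C7-C9 and O5-C8. C7-N6 drops to a single bond, and C9-C8 drops to a double bond. The product `CC[N:6]1[CH2:7][CH:9]=[C:8](C)[O:5]1` contains a five-membered ring that runs from N6 through C7, C9, C8 and O5 and back to N6. The ethyl group stays on N6 and the methyl group stays on C8, the ring's one double bond lies between C9 and C8, and neither formal charge remains. At the saddle point the reacting atoms form a ring of five atoms.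

Energies are electronic, at B3LYP-D3(BJ)/def2-SVP; the barrier is counted from the complex of the two partners; each number in a solvent rests on single points at the gas-phase geometries and is set against the gas phase; 0.5 kcal/mol or less counts as about the same. For this step the calculation finds a barrier of 15.6 kcal/mol in the gas phase. In acetonitrile the conductor-like model raises the barrier by 2.0 kcal/mol and SMD raises it by 1.5 kcal/mol. In toluene the conductor-like model raises the barrier by 1.1 kcal/mol and SMD raises it by 0.6 kcal/mol. In the conductor-like model the barrier comes out 0.9 kcal/mol higher in acetonitrile than in toluene. The charges are IAO charges. The labelled atoms are O5, N6 and C7 of the nitrone and C8 and C9 of propyne as drawn; at them C7-C9 and O5-C8 form, C7-N6 drops to a single bond and C9-C8 drops to a double bond. At the transition state the labelled atoms bear 0.19 e less charge, signs aside, than at the reactant end of the path. Of every 100 steps computed alike whose labelled atoms bear over 0.10 e less charge, signs aside, at the transition state, acetonitrile in the conductor-like model lowers the barrier in 31, leaves it about the same in 36 and raises it in 33: this step is one of the 33 with the higher barrier; in SMD acetonitrile raises this step's barrier.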